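`COC(=O)C[C:8]1=[CH:7][C@H:1]([SiH3:3])[CH:9]=[CH:4]1`

What happens to this silyl-bearing ring in this step, and how high is the barrier?

Let us start with the groups as drawn. The silyl group sits on C1, the one ring carbon with four single bonds, and C1 also carries a hydrogen. C1 has two ring neighbours, C7 and C9. C7 is double-bonded to C8, and C9 is double-bonded to C4. The one other substituent stands on C8: a methylene linked to a methyl ester group. Every ring carbon but C8 carries one hydrogen.

Here is the step as drawn: `COC(=O)C[C:8]1=[CH:7][C@H:1]([SiH3:3])[CH:9]=[CH:4]1>>COC(=O)C[C:8]1=[CH:4][C@@H:9]([SiH3:3])[CH:1]=[CH:7]1`.

Now read the two sides atom by atom. On the left Si3 is bonded to C1, and on the right it is bonded to C9, so the silyl group has passed from one ring carbon to its neighbour. One bond forms, Si3-C9, and one breaks, Si3-C1. That leaves the double bonds to rearrange. C1 has lost its silyl group and C9 has four single bonds, so C9 can keep no double bond. C1-C7 rises to a double bond and C8-C7 drops to a single bond. C4-C8 rises to a double bond and C9-C4 drops to a single bond. The five-membered ring stays intact, and both sides show two ring double bonds joined by one ring single bond. The ester side chain stays on C8, which stands in a double bond on both sides, to C7 on the left and to C4 on the right.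

Strip the labels and the two sides carry the same connections and differ in one stereo mark, at the silyl-bearing carbon. The product is the mirror image of the reactant: C9 takes the role of C1, C4 that of C7, and C1 that of C9.

What remains is how high the barrier is.

Energies are electronic, at B3LYP-D3(BJ)/def2-SVP; the barrier is counted from the minimum at the reactant end of the path; each number in a solvent rests on single points at the gas-phase geometries and is set against the gas phase; 0.5 kcal/mol or less counts as about the same.

The calculation gives this silyl shift a barrier of 14.0 kcal/mol in the gas phase.

In acetonitrile the conductor-like model lowers the barrier by 0.5 kcal/mol and SMD lowers it by 0.5 kcal/mol: both count as about the same as in the gas phase.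

In toluene the conductor-like model lowers the barrier by 0.3 kcal/mol and SMD lowers it by 0.3 kcal/mol: both count as about the same as in the gas phase.

In the conductor-like model the barrier comes out about the same in acetonitrile and in toluene: 0.2 kcal/mol apart.

Charges are IAO charges.

The labelled atoms are the ring carbons C1, C4, C7, C8 and C9 and the silicon Si3: at them Si3-C9 forms, Si3-C1 breaks, C1-C7 and C4-C8 rise to double bonds, and C9-C4 and C8-C7 drop to single bonds.

The labelled atoms bear about as much charge, whatever its sign, at the transition state as at the reactant end of the path.

Take 100 steps computed alike whose labelled atoms bear about as much charge, signs aside, at the transition state: acetonitrile in the conductor-like model lowers the barrier in 48 of them, leaves it about the same in 35 and raises it in 17; this step is among the 35 with about the same barrier; in SMD acetonitrile leaves this step's barrier about the same.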